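`CN(C)C(=O)C[C@:4](C)([CH3:7])[Se@:2](C)=[O:8]`

Notes to self on the selenium case. C4 has four substituents and no hydrogen: the selenium atom Se2, a methyl group, the methyl carbon C7 with H7 among its hydrogens, and a methylene group that leads on to the dimethylamide group. Se2 carries a methyl group of its own and the oxygen O8, drawn with a double bond. So H7 on C7 and O8 on Se2 both sit close to C4 in the drawing, each two bonds from it.

The step as drawn: `CN(C)C(=O)C[C@:4](C)([CH3:7])[Se@:2](C)=[O:8]>>CN(C)C(=O)C[C:4](C)=[CH2:7].C[Se:2][OH:8]`. Going through the labels, H7-C7 breaks, C4-Se2 breaks and H7-O8 forms. C7-C4 rises to a double bond, and Se2-O8 drops to a single bond. The dimethylamide group stays untouched in one product, and the other product holds the methyl group, Se2, O8 and H7.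

As drawn, from left to right, this step is a selenoxide syn elimination.

Open questions for this page: how high is the barrier of this step, how far does that number differ from level to level, and what sign does the reaction energy take at each level?

The saddle point and the minima on both sides were optimised at B3LYP-D3(BJ)/def2-SVP, and every other level here is a single point on those structures. Convention for these notes: the level is B3LYP-D3(BJ)/def2-SVP in the gas phase, the energies are given in electronic energy and a barrier is counted from the reactant at its lowest located minimum, unless something else is named.

For the step itself, the calculation gives a barrier that comes to 16.9 kcal/mol in electronic energy above the reactant at its lowest located minimum at B3LYP-D3(BJ)/def2-SVP in the gas phase. On the same structures I take the other levels in turn, one functional after another, one basis set after another. The first single point gives a barrier that comes to 16.3 kcal/mol in electronic energy above the reactant at its lowest located minimum at B3LYP/def2-SVP//B3LYP-D3(BJ)/def2-SVP in the gas phase. The second comes with a barrier that comes to 19.9 kcal/mol in electronic energy above the reactant at its lowest located minimum at B3LYP-D3(BJ)/6-31G(d)//B3LYP-D3(BJ)/def2-SVP in the gas phase. The third carries a barrier that comes to 23.3 kcal/mol in electronic energy above the reactant at its lowest located minimum at M06-2X/6-31G(d)//B3LYP-D3(BJ)/def2-SVP in the gas phase. The last one carries a barrier that comes to 24.4 kcal/mol in electronic energy above the reactant at its lowest located minimum at M06-2X/def2-TZVP//B3LYP-D3(BJ)/def2-SVP in the gas phase.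

Now the other end of the step, with `C=C(C)CC(=O)N(C)C` and `C[Se]O` set against `CN(C)C(=O)CC(C)(C)[Se@](C)=O`. The optimised structures themselves come with a reaction energy of 4.9 kcal/mol in electronic energy between the separate, relaxed molecules of the two sides at B3LYP-D3(BJ)/def2-SVP in the gas phase. The first single point has a reaction energy of -5.1 kcal/mol in electronic energy between the separate, relaxed molecules of the two sides at B3LYP/def2-SVP//B3LYP-D3(BJ)/def2-SVP in the gas phase. The second has a reaction energy of 8.1 kcal/mol in electronic energy between the separate, relaxed molecules of the two sides at B3LYP-D3(BJ)/6-31G(d)//B3LYP-D3(BJ)/def2-SVP in the gas phase. The third has a reaction energy of 4.7 kcal/mol in electronic energy between the separate, relaxed molecules of the two sides at M06-2X/6-31G(d)//B3LYP-D3(BJ)/def2-SVP in the gas phase. The last one has a reaction energy of 3.2 kcal/mol in electronic energy between the separate, relaxed molecules of the two sides at M06-2X/def2-TZVP//B3LYP-D3(BJ)/def2-SVP in the gas phase.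

What remains is the size of each shift in the barrier, taken in the same order of levels as above.

Set against B3LYP-D3(BJ)/def2-SVP, B3LYP/def2-SVP//B3LYP-D3(BJ)/def2-SVP moves the barrier, counted from the reactant at its lowest located minimum, by 0.6 kcal/mol: the two values count as about the same; both barriers are in electronic energy in the gas phase. For the second single point, set against B3LYP-D3(BJ)/def2-SVP, B3LYP-D3(BJ)/6-31G(d)//B3LYP-D3(BJ)/def2-SVP raises the barrier, counted from the reactant at its lowest located minimum, by 3.0 kcal/mol; both barriers are in electronic energy in the gas phase. For the third, set against B3LYP-D3(BJ)/def2-SVP, M06-2X/6-31G(d)//B3LYP-D3(BJ)/def2-SVP raises the barrier, counted from the reactant at its lowest located minimum, by 6.4 kcal/mol; both barriers are in electronic energy in the gas phase. For the last one, set against B3LYP-D3(BJ)/def2-SVP, M06-2X/def2-TZVP//B3LYP-D3(BJ)/def2-SVP raises the barrier, counted from the reactant at its lowest located minimum, by 7.5 kcal/mol; both barriers are in electronic energy in the gas phase.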